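Which groups stand on the reacting atoms of this step, and which bonds differ between its two sides?

Take the labelled drawing first: `[CH2:1]=[O+:8][O-:9].C[C:5]1=[CH:2]CCCC1=O>>C[C@@:5]12C(=O)CCC[C@@H:2]1[O:9][O:8][CH2:1]2`. As drawn, from left to right, this step is a 1,3-dipolar cycloaddition of a carbonyl oxide to an alkene.

The carbonyl oxide is a chain of three atoms. C1 is a methylene end with two hydrogens, double-bonded to O8, and O8 carries the formal positive charge. O8 is bonded to O9, which carries the formal negative charge. The alkene is a ketone with a six-membered ring, and its double bond joins C5 and C2. C5 carries a methyl group and is bonded directly to the ketone carbon. C2 carries one hydrogen and is bonded to a ring methylene group.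

Two bonds form: C1-C5 is a new bond, and O9-C2 is a new bond. C1-O8 drops to a single bond, and C5-C2 drops to a single bond. The product, `C[C@:5]12[CH2:1][O:8][O:9][C@H:2]1CCCC2=O`, is one neutral molecule with two fused rings: a new five-membered ring holding two neighbouring oxygens, and the six-membered ketone ring. C5 now has four carbon neighbours: the methyl carbon, the ketone carbon, C1 and C2. C2 now bears O9 beside its hydrogen.

The energies are electronic, in the gas phase; by reaction energy is meant the difference between the separate, relaxed molecules of the two sides; one set of geometries, optimised at B3LYP-D3(BJ)/def2-SVP, serves both levels. This step's reaction energy is -55.4 kcal/mol at B3LYP/def2-SVP and -61.8 kcal/mol at B3LYP-D3(BJ)/def2-SVP, a shift of -6.4 kcal/mol. Within the class, over 241 counted steps, shifts run from -6.5 kcal/mol to -4.5 kcal/mol in eight cases of ten, with a median of -5.2 kcal/mol; this step, one of those counted, lies inside that span. For a further step in this class, take 5.2 kcal/mol off its reaction energy at B3LYP/def2-SVP to estimate the one at B3LYP-D3(BJ)/def2-SVP, usually to within 1.3 kcal/mol, that span's farthest reach from its median; such a margin covers the move from one level to the other and says nothing of the error left at the second. On this step: -55.4 kcal/mol less 5.2 kcal/mol gives -60.6 kcal/mol, where B3LYP-D3(BJ)/def2-SVP gives -61.8 kcal/mol; the two values lie 1.2 kcal/mol apart, inside the margin.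

How often such an estimate holds was counted on some computed cases of the class; for further cases it may hold less often.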